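`CO[C:4]1=[CH:9][C:8](=O)[C@@H:3]1C(C)C`

A methoxy group sits on C4 and an isopropyl group on C3, the two carbons on either side of the ring's single carbon-carbon bond to the methoxy-bearing end, in the reaction as drawn: `CO[C:4]1=[CH:9][C:8](=O)[C@@H:3]1C(C)C>>CO/[C:4]([CH:9]=[C:8]=O)=[CH:3]/C(C)C`. The step drawn here, read from left to right, is an electrocyclic ring opening of a cyclobutenone to a vinylketene. The reactant on the left is a four-membered ring of carbon atoms. C4 and C9 share its one carbon-carbon double bond, C8 is the carbonyl carbon, and C3 is the saturated ring carbon, a stereocentre with one hydrogen. The product on the right is an open chain with no ring left in it. The one bond that is lost is C8-C3, the ring bond between the carbonyl carbon and the saturated carbon. No new bond joins atoms that were apart on the left; each remaining change is a change of bond type between atoms already joined. C8-C9 rises to a double bond, which makes C8 the central carbon of the ketene unit. C4-C3 rises to a double bond as well. C9-C4 drops to a single bond, and it is now the link between the ketene unit and that new double bond. The product is drawn with the methoxy group and the isopropyl group trans across C4-C3, and the stereocentre at C3 is gone. Everything here is at B3LYP-D3(BJ)/def2-SVP in the gas phase, the geometries and harmonic frequencies too; each reaction energy is the difference between the reactant and the product, each at its lowest located minimum: what the product side has, less what the reactant side has; the class is one in which one molecule becomes another. A correction of -1.4 kcal/mol leads from this step's reaction energy of 3.6 kcal/mol in electronic energy to 2.2 kcal/mol with zero-point energy. The correction is a change in zero-point energy, the energy that every vibration keeps even at absolute zero: no molecule is gained or lost here, so the correction reflects stiffer or softer vibrations, not more or fewer of them. Over all 14,077 computed steps in which one molecule becomes another, whatever their class, none larger than 26 non-hydrogen atoms, the median correction is 0.0 kcal/mol, four in five from -0.9 kcal/mol to +1.8 kcal/mol; a step of an unknown class can go by its electronic reaction energy alone, give or take 1.8 kcal/mol. -1.0 kcal/mol is the median correction of 919 counted steps of this one class; four in five of them lie from -1.3 kcal/mol to -0.6 kcal/mol; this step's own correction lies under that range. The finer rule puts the reaction energy with zero-point energy of a further step of the class at its electronic reaction energy less 1.0 kcal/mol, margin 0.4 kcal/mol, as far as that range reaches from the median; such a margin covers the correction alone and says nothing of how accurate either reaction energy is. On this step the coarser rule adds nothing: 3.6 kcal/mol against 2.2 kcal/mol computed, 1.4 kcal/mol apart, inside the coarser rule's margin of 1.8 kcal/mol. By the class's rule the estimate is 3.6 kcal/mol less 1.0 kcal/mol, or 2.6 kcal/mol: a gap of 0.4 kcal/mol to the computed 2.2 kcal/mol, inside that rule's margin of 0.4 kcal/mol; of the two the class's rule lands nearer; a step beyond the end of the class's range that lies nearer the median can still lie inside the class's margin, which is that range's longer side.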